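In `O=[C:5]=[C:9](F)F.Cl[C:2]#[CH:3]>>O=[C:5]1[C:9](F)(F)[C:2](Cl)=[CH:3]1`, the bonds to be made are C9-C2 and C5-C3, while C9-C5 drops to a single bond and C3-C2 drops from a triple to a double bond. As drawn, from left to right, this step is a [2+2] cycloaddition of a ketene with an alkyne to a cyclobutenone. The ketene, `O=[C:5]=[C:9](F)F`, is difluoroketene: C5 is its central carbon, double-bonded to oxygen on one side and to C9 on the other, and C9 is the terminal carbon and bears two fluorine atoms. The alkyne, `[CH:3]#[C:2]Cl`, is chloroethyne: C2 bears the chlorine atom and C3 bears the hydrogen atom. New in the product, `O=[C:5]1[CH:3]=[C:2](Cl)[C:9]1(F)F`, is a four-membered ring of C5, C9, C2 and C3. In that ring, C5 is the carbonyl carbon, C9 is a saturated carbon with its two fluorine atoms, and C2 and C3 are the two alkene carbons, with chlorine on C2 and hydrogen on C3. The two barriers are taken from the separated molecules; one level serves throughout, B3LYP-D3(BJ)/def2-SVP, for geometries and harmonic frequencies too; free energies are for ideal gases at 1 atm each, 298.15 K; in this class two molecules meet at the saddle point. A Gibbs free energy of activation adds to the electronic barrier the changes in zero-point energy, thermal enthalpy and, times minus the temperature, entropy. +10.1 kcal/mol: that is the correction of this step, whose barrier is 5.3 kcal/mol in electronic energy and 15.4 kcal/mol in free energy. The entropy term alone comes to +10.4 kcal/mol: at the saddle point two molecules move as one unit, and free motion has turned into vibration. Among 73 steps of this class the correction runs from +10.2 kcal/mol to +13.5 kcal/mol in four cases of five, with +12.0 kcal/mol as its median; the step told here lies under that range. The rule to carry over: electronic barrier plus 12.0 kcal/mol gives the barrier in free energy, within 1.8 kcal/mol for at least four in five counted steps. Checked on this step itself: 17.3 kcal/mol from the rule, 15.4 kcal/mol from the calculation, a distance of 1.9 kcal/mol, outside the margin.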